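The bonds to be made and broken are read from the labelled atoms of `Fc1ccc([C:3]#[N+:8][S-:6])cc1.CS[CH:5]=[CH2:4]>>CS[C@H:5]1[S:6][N:8]=[C:3](c2ccc(F)cc2)[CH2:4]1`. The step drawn here, read from left to right, is a 1,3-dipolar cycloaddition of a nitrile sulfide to an alkene. Two bonds are new on the product side, C3-C4 and S6-C5. Each joins an atom of one molecule to an atom of the other. The nitrile sulfide has a triple bond C3-N8, with a formal positive charge on N8 and a formal negative charge on S6, the terminal sulfur bonded to N8; C3 bears a para-fluorophenyl group. The alkene is methyl vinyl sulfide: C4 is its methylene end, double-bonded to C5, and C5 bears one hydrogen and the methylsulfanyl group. The product is a neutral five-membered ring holding one sulfur, one nitrogen and three carbons. In that ring C3-N8 is a double bond, and C4-C5 drops to a single bond. C4 is a methylene group between C3 and C5, while C5 carries hydrogen, the methylsulfanyl group and S6, and is drawn as a stereocentre of one specified configuration. A reaction energy is the difference between the separate, relaxed molecules of the two sides; the energies are electronic, in the gas phase; the two levels differ in how the energy is computed, not in the structures: the geometries are those of B3LYP-D3(BJ)/def2-SVP. This step's reaction energy reads -47.9 kcal/mol at M06-2X/def2-TZVP and -53.9 kcal/mol at ωB97M-V/def2-TZVP, a shift of -6.0 kcal/mol. For this class (792 counted steps), the shift has a median of -6.0 kcal/mol, eight of ten from -6.6 kcal/mol to -5.3 kcal/mol; this step, one of those counted, lies inside that span. Given a further step of the class, the class's rule gives that step's reaction energy at ωB97M-V/def2-TZVP as the one at M06-2X/def2-TZVP less 6.0 kcal/mol, give or take 0.7 kcal/mol, as far as that span reaches from the median; the margin tells how well the one level can stand in for the other in this class, not how accurate either is. On this step -47.9 kcal/mol less 6.0 kcal/mol gives -53.9 kcal/mol, which is the value computed at ωB97M-V/def2-TZVP to the tenth.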